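Notes to self, for this step: `[F:8][C:6][F:5].O=C(C(F)(F)F)[C:1]#[C:7]c1ccccc1>>O=C(C(F)(F)F)[C:1]1=[C:7](c2ccccc2)[C@:6]1([F:8])[F:5]`.

The forecaster reasoned that the two fluorines on C6 would donate into the empty p orbital of the carbene and leave it comparatively stable and sluggish. It thought such a carbene would need a relatively electron-rich partner to react quickly.

The step drawn here, read from left to right, is an addition of a singlet carbene to an alkyne (a cyclopropene forms).

To keep the two molecules straight: partner A is `[F:8][C:6][F:5]`, which bears F5, C6 and F8, and partner B is `O=C([C:1]#[C:7]c1ccccc1)C(F)(F)F`, which bears C1 and C7. Reading the drawing, C6 carries F5 and F8 and nothing else. C1 carries the trifluoroacetyl group and C7 carries the phenyl ring, and the two are joined by a triple bond. In the product C6 is bonded to both C1 and C7, so two bonds form, C6-C1 and C6-C7, and a three-membered ring closes. C1-C7 is drawn triple on the left and double on the right.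

The forecaster judged that the trifluoroacetyl group would pull electron density out of the triple bond from the C1 end, while the phenyl ring would give some back from the C7 end. The pi system should then be poorer than that of a simple alkyl alkyne. The forecaster concluded that the barrier should stand clearly above that for an electron-rich alkene. Electron flow was expected to run from the alkyne into the empty orbital on C6. C7 should tolerate developing positive character best, since the phenyl ring could delocalize it. The forecaster inferred that the forming sigma bond would favour C1 and that C7 would lag. The transition state should therefore be unsymmetrical, with C6-C1 clearly the shorter contact and C6-C7 the longer one. A stabilized carbene should also give a tighter transition state than bare methylene would. The forecaster judged that the transition state would be central, neither at the very start nor near the product geometry.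

Now the calculation, starting with the height of the step. What follows is electronic energy at ωB97M-V/def2-TZVP on geometries from B3LYP-D3(BJ)/def2-SVP in the gas phase wherever nothing else is named, with each barrier counted from the complex of the two partners. Level by level, the barrier in electronic energy above the complex of the two partners in the gas phase, always with the saddle point and the minima on both sides as optimised at B3LYP-D3(BJ)/def2-SVP, comes to 10.0 kcal/mol at B3LYP-D3(BJ)/def2-SVP, 8.8 kcal/mol at PBE0-D3(BJ)/def2-SVP, 9.0 kcal/mol at PBE0-D3(BJ)/def2-TZVP, 13.7 kcal/mol at ωB97X-D/6-311+G(d,p) and 14.4 kcal/mol at ωB97M-V/def2-TZVP. The blind forecast of 16.0 kcal/mol for the barrier in electronic energy above the complex of the two partners at ωB97M-V/def2-TZVP//B3LYP-D3(BJ)/def2-SVP in the gas phase was 1.6 kcal/mol too high, which counts as a hit. For the step as a whole the calculation has a reaction energy of -46.7 kcal/mol in electronic energy between the minima at the two ends of the path at ωB97M-V/def2-TZVP//B3LYP-D3(BJ)/def2-SVP in the gas phase.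

Next the saddle point itself, which has a single imaginary frequency of 298i cm-1. One contact at a time now. The optimised structure has C6-C1 measuring 2.56 Å at the transition state. The forecast of 2.05 Å for C6-C1 was 0.51 Å too short. On the other contact, the saddle point has C6-C7 measuring 2.07 Å. The forecast of 2.50 Å for C6-C7 was 0.43 Å too long. Side by side, C6-C1 at the transition state, 2.56 Å, is longer than C6-C7, 2.07 Å. For reference, the ring in the product has C6-C1 measuring 1.45 Å at the product end of the path and C6-C7 measuring 1.46 Å. Looking at the motion itself, C6-C1 makes up 21% of the stretching of the two forming bonds in the imaginary mode, and C6-C7 makes up 79% of the stretching of the two forming bonds in the imaginary mode.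

How far have the bonds come? Charges are IAO charges and bond orders are Wiberg bond orders in the IAO basis, at B3LYP-D3(BJ)/def2-SVP. The new contacts carry a C6-C1 bond order of 0.24 at the transition state and a C6-C7 bond order of 0.34. The old alkyne link has a C1-C7 bond order of 2.32. The fluorines on C6 are attached with an F8-C6 bond order of 1.10 and a C6-F5 bond order of 1.11. The two forming bonds come with a synchronicity of 0.81 at the transition state. Along the path the bonds change in one stage, and along the path C6-C7 changes before C6-C1. Bond by bond, C6-C1 has covered 23% of the way to its product bond order at the transition state, and C6-C7 has covered 34% of the way to its product bond order. The two forming bonds have made 29% of their change in bond order on average. The blind forecast that the transition state would be central does not hold: this is an early transition state.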